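Notes to self on a pair of carbon shifts. Begin with the drawings. The hydroxy member is `[H]/N=[C:1]([C:6](=C)C)/[CH:3]=[CH:2]/O>>C=[C:6](C)[CH:2](O)[CH:3]=[C:1]=N` and the amino member is `[H]/N=[C:1]([C:6](=C)C)/[CH:3]=[CH:2]/N>>C=[C:6](C)[CH:2](N)[CH:3]=[C:1]=N`. In both reactants C1 is the imine carbon and carries C6, the inner carbon of an isopropenyl group. C1 is also bonded to C3, and C3 is double-bonded to C2. The group that varies sits directly on C2: a hydroxy group in one member, an amino group in the other. Between reactant and product C6-C2 forms and C1-C6 breaks, so the varied group stands on an atom that receives a new bond. In the drawn structures C1-C3 rises to a double bond and C2-C3 drops to a single bond. The four reacting atoms C1, C3, C2 and C6 make a four-membered ring at the saddle point.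

What would one expect from the drawings alone? The forecaster pictured C6 bonded in part to both ends of the C1-C3-C2 frame at the transition state. It reasoned that the imine nitrogen would pull electron density at C1, while the heteroatom on C2 would push it. The forecaster argued that the amino group should donate more strongly than the hydroxy group. It thought that some of this donation would be spent in the reactant. The forecaster judged that the demand on C2 would be greater at the transition state, so the amino group should help there more than in the reactant.

Convention for the energies: what follows is electronic energy at B3LYP-D3/TZVP in the gas phase wherever nothing else is named, with each barrier counted from the reactant as the data set optimised it on its own. The energies are the RGD1 data set's own, at B3LYP-D3/TZVP; the set assigned each saddle point to its reaction with a trained classifier and reports no path followed from any of them at a DFT level; bond orders and charges are ours, at B3LYP-D3(BJ)/def2-SVP on the data set's geometries. For the two barriers, the calculation gives this result: the barrier in electronic energy at B3LYP-D3/TZVP in the gas phase (above the reactant as the data set optimised it on its own) of the hydroxy member and that of the amino member lie 0.5 kcal/mol apart, which counts as about the same. On the two barriers set against each other: the blind forecast that the amino member would have the lower barrier does not hold: the barrier in electronic energy at B3LYP-D3/TZVP in the gas phase (above the reactant as the data set optimised it on its own) for the amino member, 74.0 kcal/mol, and that for the hydroxy member, 74.5 kcal/mol, are about the same.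

Now the two saddle points side by side. For the quantities used here, charges are IAO charges and bond orders are Wiberg bond orders in the IAO basis, at B3LYP-D3(BJ)/def2-SVP on the data set's geometries. The varied group sits on C2. The charge there comes next: the charge on C2 at the transition state of the hydroxy member, 0.16 e, is more positive than that at the transition state of the amino member, 0.08 e. On the migrating carbon the calculation gives -0.04 e on C6 at the transition state of the hydroxy member and -0.06 e on C6 at the transition state of the amino member. For the two bonds to C6, at the transition state of the hydroxy member, C1-C6 is less advanced than C6-C2. On how evenly the bonds change, the synchronicity at the transition state of the amino member, 0.97, is larger than that at the transition state of the hydroxy member, 0.84. For the position of the saddle point, the transition state is central in both members. What the pair shares: the two members are about the same in the mean share of their change in bond order that the two forming and breaking bonds have made and the charge on C1, all at the transition state. On the product side, the reaction energy in electronic energy at B3LYP-D3/TZVP in the gas phase (between the molecules of the two sides, each as the data set optimised it on its own) for the amino member, 17.3 kcal/mol, is higher than that for the hydroxy member, 12.9 kcal/mol.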